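A: Start from the drawing, `N[C:3](N)([NH:1][CH3:9])[CH3:5]`. C3 is a saturated carbon with four substituents: two amino groups, the methyl carbon C5, and the nitrogen N1. N1 carries one hydrogen and the methyl carbon C9, and H9 is one of the hydrogens on C9.

B: And the products?

A: `N[C-:3](N)[NH+:1]=[CH2:9]` and methane, `[CH4:5]`. C3-C5 breaks, C9-H9 breaks, and C5-H9 forms. The methyl group leaves C3 and takes H9 with it.

B: What is left behind, as drawn?

A: C9 is a methylene end doubly bonded to N1, which has a formal positive charge. C3 keeps both amino groups and has a formal negative charge. The charges sit on neighbouring atoms.

B: H9 and C5 are separated by C9, N1 and C3 in the reactant. How high is the saddle point for handing H9 across, and what does the step cost from end to end?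

A: The convention comes in here: the level is B3LYP-D3(BJ)/def2-SVP in the gas phase and the energies are given in electronic energy, unless something else is named; a barrier is counted from the minimum at the reactant end of the path. The search for the saddle point yields a 69.3 kcal/mol barrier in electronic energy above the minimum at the reactant end of the path at B3LYP-D3(BJ)/def2-SVP in the gas phase. From end to end the calculation finds a reaction energy of 42.9 kcal/mol in electronic energy between the minima at the two ends of the path at B3LYP-D3(BJ)/def2-SVP in the gas phase.

B: The saddle point and the minima on both sides stay as optimised there. What do single points on them say, starting with the same name minus the dispersion term?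

A: That evaluation returns a 69.5 kcal/mol barrier in electronic energy above the minimum at the reactant end of the path at B3LYP/def2-SVP//B3LYP-D3(BJ)/def2-SVP in the gas phase. Set against the starting value, in electronic energy in the gas phase, the change from B3LYP-D3(BJ)/def2-SVP to B3LYP/def2-SVP//B3LYP-D3(BJ)/def2-SVP moves the barrier, counted from the minimum at the reactant end of the path, by 0.2 kcal/mol, which counts as about the same. For the two ends it has a reaction energy of 41.4 kcal/mol in electronic energy between the minima at the two ends of the path at B3LYP/def2-SVP//B3LYP-D3(BJ)/def2-SVP in the gas phase.

B: Next name.

A: Here the computed value is a 78.0 kcal/mol barrier in electronic energy above the minimum at the reactant end of the path at M06-2X/def2-TZVP//B3LYP-D3(BJ)/def2-SVP in the gas phase. As for the difference, in electronic energy in the gas phase, the change from B3LYP-D3(BJ)/def2-SVP to M06-2X/def2-TZVP//B3LYP-D3(BJ)/def2-SVP raises the barrier, counted from the minimum at the reactant end of the path, by 8.7 kcal/mol. The accompanying end-to-end value is a reaction energy of 49.1 kcal/mol in electronic energy between the minima at the two ends of the path at M06-2X/def2-TZVP//B3LYP-D3(BJ)/def2-SVP in the gas phase.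

B: And the remaining one, which shares that basis set?

A: For the two ends it gives a reaction energy of 51.4 kcal/mol in electronic energy between the minima at the two ends of the path at ωB97M-V/def2-TZVP//B3LYP-D3(BJ)/def2-SVP in the gas phase. For the saddle point it gives a 77.9 kcal/mol barrier in electronic energy above the minimum at the reactant end of the path at ωB97M-V/def2-TZVP//B3LYP-D3(BJ)/def2-SVP in the gas phase.

B: And the difference from the starting value?

A: In electronic energy in the gas phase, the change from B3LYP-D3(BJ)/def2-SVP to ωB97M-V/def2-TZVP//B3LYP-D3(BJ)/def2-SVP raises the barrier, counted from the minimum at the reactant end of the path, by 8.6 kcal/mol.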